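The forecaster could see the structures, the bonds that change, the level, the medium and the question. It could see no number of the calculation. Here is the step as drawn: `[C@@H]1(C[C@H](n2c3nc[n:6]cc3nc2)O[C@]1(C#C)CO)O.[CH3:1][Br:7]>>c1nc2c(nc[n+:6](c2)[CH3:1])n1[C@@H]1O[C@](CO)([C@H](C1)O)C#C.[Br-:7]`. Two neutral reactants stand on the left. A cation and a bromide anion stand on the right. N6 is a ring nitrogen in the six-membered ring of the fused system. C1 is the methyl carbon, bonded to Br7. N6-C1 forms. C1-Br7 breaks. In the product N6 bears the methyl group and a formal positive charge. The five-membered oxygen ring with its ethynyl, hydroxymethyl and hydroxyl groups is the same on both sides.

The step is a substitution of halide by the ring nitrogen of a pyridine-type ring.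

I take the barrier reasoning now. The forecaster reasoned that a neutral pair becomes a separated cation and anion. It thought the climb should be steep with only the ring system and the departing bromide to support the charge. It judged that the second ring nitrogen and the fused rings should make N6 a weaker nucleophile than a simple pyridine. It argued that delocalisation over the ring system should partly offset this. It reasoned that bringing two molecules together should add a free-energy cost to the electronic barrier.

Then the lengths. The forecaster expected a late transition state because it judged the product side so unfavourable. At that saddle point C1-Br7 should be strongly stretched. N6-C1 should be fairly well formed there and clearly longer than in the product.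

Now I turn to the calculation. Behind the coordinates and energies stands a neural network potential named OrbMol v2. Energies are gas-phase free energy (298 K, 1 atm, low modes after Grimme), measured from the separated molecules, unless noted.

How high is the saddle point? The step comes with a barrier of 41.6 kcal/mol. The blind guess of 34.0 kcal/mol for the barrier was 7.6 kcal/mol too low. The barrier is that of a single initial conformer.

Next, the geometry. GFN2-xTB gave both the charges and the Wiberg bond orders.

I take the bond that breaks. The bromomethane has a C1-Br7 length of 1.94 Å at the reactant end. The saddle point shows C1-Br7 at 2.53 Å at the saddle. The guess of 2.50 Å for C1-Br7 turned out 0.03 Å too short. The same picture has C1-Br7 with a bond order of 0.46.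

Now the bond that forms. The product has N6-C1 of length 1.50 Å at the path's product end. The saddle point has N6-C1 with a bond order of 0.47 in the transition structure. Its geometry gives an N6-C1 length of 1.86 Å in the transition state. The forecast of 1.98 Å for N6-C1 came out 0.12 Å too long. The potential stands in for ωB97M-V in def2-TZVPD.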